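`C[N:8](C)[CH:3]([NH:6]/C=C\N)[CH3:2]`

On the reacting carbon C3 of `[CH3:2][CH:3]([NH:6]/C=C\N)[N:8](C)C` sit four groups: the methyl group with carbon C2, the hydrogen H3, the dimethylamino nitrogen N8 and the nitrogen N6. N6 bears one hydrogen and a vinyl chain, and the other carbon of that chain carries an amino group, cis to N6 across the double bond. The step as drawn, with its labels, is `C[N:8](C)[CH:3]([NH:6]/C=C\N)[CH3:2]>>C[N+:8](C)=[C-:3][NH:6]/C=C\N.[CH4:2]`. In this step a carbon-hydrogen bond forms, a carbon-carbon bond breaks, a carbon-hydrogen bond breaks and a carbon-nitrogen single bond becomes a double bond; the steps of its class, steps that start from one molecule, taken from two public data sets and computed anew, all share this pattern of bonds between the same elements. The class takes in which changing bonds share an atom and leaves out all else in a structure; in size the members go up to 10 non-hydrogen atoms. The reactant is one neutral molecule of nine non-hydrogen atoms, and C3 is its one carbon bound to two nitrogens. Next to C3, carbon C2 bears three hydrogens, and H3 is the single hydrogen on C3. In this step C3-H3 breaks and C3-C2 breaks. C2-H3 forms, and it turns the methyl group of the reactant into methane, `[CH4:2]`. At the saddle point C2, C3 and H3 form a three-membered ring, with N6 and N8 outside it. C3-N8 rises to a double bond. The remaining eight non-hydrogen atoms make up `C[N+:8](C)=[C-:3][NH:6]/C=C\N`, in which C3 bears N6 and N8 and nothing else, with a formal negative charge on C3. N8 now carries a formal positive charge beside its two methyl groups.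
The two barriers told here count from the minimum at the reactant end of the path; in this class one molecule passes through the saddle point; all at B3LYP-D3(BJ)/def2-SVP, geometries and harmonic frequencies too, as an ideal gas at 298.15 K and 1 atm. Zero-point energy, thermal enthalpy and entropy all change on the way up; the first two changes, and minus the temperature times the third, make the electronic barrier a free energy of activation. In electronic energy the barrier is 68.6 kcal/mol, in free energy 62.1 kcal/mol: this step's correction comes to -6.5 kcal/mol. 89 of this class's steps give a median correction of -5.5 kcal/mol; their middle four fifths span -6.4 kcal/mol to -4.3 kcal/mol; the step told here lies under that range. The rule to carry over: electronic barrier less 5.5 kcal/mol gives the barrier in free energy, within 1.2 kcal/mol for at least four in five counted steps. Here: 63.1 kcal/mol with the median correction, 62.1 kcal/mol by the calculation: 1.0 kcal/mol apart, inside the margin; the margin is the longer of that range's two sides from the median, so a step beyond the end nearer the median can still lie inside it.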